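Which bonds have to be made and broken in `C[C:9](=[CH2:8])[C:5](c1cc(F)cc(F)c1)=[N+:3]=[N-:7]>>C[C:9]1=[C:5](c2cc(F)cc(F)c2)[N:3]=[N:7][CH2:8]1`? One bond has to form, C8-N7, between the methylene end C8 and the terminal nitrogen N7, and no bond breaks. Closing it leaves a ring of five atoms in the product. The drawn structures ask for more than that one bond: C8-C9 and C5-N3 each drop to a single bond, and C9-C5 rises to a double bond. N3-N7 stands as a double bond in both drawings. The step drawn here, read from left to right, is a 1,5-electrocyclisation of a vinyldiazo compound to a 3H-pyrazole.

A sceptic asks next what any energy for this step rests on. The saddle point and the minima on both sides were optimised at B3LYP-D3(BJ)/def2-SVP, and each other level here is a single point on those geometries. Three questions are open. How high is the climb to the saddle point, where does the step end, and how far do these two numbers depend on the level? The level is B3LYP-D3(BJ)/def2-SVP in the gas phase, the energies are given in electronic energy and a barrier is counted from the reactant at its lowest located minimum, unless something else is named. The climb comes out as a barrier of 23.9 kcal/mol at B3LYP-D3(BJ)/def2-SVP in the gas phase, in electronic energy, above the reactant at its lowest located minimum. The end of the step lies at a reaction energy of -10.8 kcal/mol at B3LYP-D3(BJ)/def2-SVP in the gas phase, in electronic energy, between the reactant and the product, each at its lowest located minimum.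

Are these numbers tied to that basis set? The test is to keep the functional and change the basis set alone. The calculation gives a barrier of 24.2 kcal/mol at B3LYP-D3(BJ)/def2-TZVP//B3LYP-D3(BJ)/def2-SVP in the gas phase, in electronic energy, above the reactant at its lowest located minimum. The same single points yield a reaction energy of -9.7 kcal/mol at B3LYP-D3(BJ)/def2-TZVP//B3LYP-D3(BJ)/def2-SVP in the gas phase, in electronic energy, between the reactant and the product, each at its lowest located minimum. Going from B3LYP-D3(BJ)/def2-SVP to B3LYP-D3(BJ)/def2-TZVP//B3LYP-D3(BJ)/def2-SVP, in electronic energy in the gas phase, moves the barrier, counted from the reactant at its lowest located minimum, by 0.3 kcal/mol: the two values count as about the same.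

What happens with another functional on that basis set? The saddle point now carries a barrier of 23.7 kcal/mol at PBE0-D3(BJ)/def2-TZVP//B3LYP-D3(BJ)/def2-SVP in the gas phase, in electronic energy, above the reactant at its lowest located minimum. For the whole step there is a reaction energy of -15.4 kcal/mol at PBE0-D3(BJ)/def2-TZVP//B3LYP-D3(BJ)/def2-SVP in the gas phase, in electronic energy, between the reactant and the product, each at its lowest located minimum. Going from B3LYP-D3(BJ)/def2-SVP to PBE0-D3(BJ)/def2-TZVP//B3LYP-D3(BJ)/def2-SVP, in electronic energy in the gas phase, moves the barrier, counted from the reactant at its lowest located minimum, by 0.2 kcal/mol: the two values count as about the same.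

Two levels remain; they share one functional, and each has a basis set of its own. What does the smaller name on the list of basis sets, M06-2X/6-31G(d), give? Its single points yield a barrier of 26.7 kcal/mol at M06-2X/6-31G(d)//B3LYP-D3(BJ)/def2-SVP in the gas phase, in electronic energy, above the reactant at its lowest located minimum. The step then ends with a reaction energy of -16.0 kcal/mol at M06-2X/6-31G(d)//B3LYP-D3(BJ)/def2-SVP in the gas phase, in electronic energy, between the reactant and the product, each at its lowest located minimum. Going from B3LYP-D3(BJ)/def2-SVP to M06-2X/6-31G(d)//B3LYP-D3(BJ)/def2-SVP, in electronic energy in the gas phase, raises the barrier, counted from the reactant at its lowest located minimum, by 2.8 kcal/mol.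

And the last of the pair? Here the saddle point carries a barrier of 27.4 kcal/mol at M06-2X/6-311+G(d,p)//B3LYP-D3(BJ)/def2-SVP in the gas phase, in electronic energy, above the reactant at its lowest located minimum. The step closes with a reaction energy of -14.0 kcal/mol at M06-2X/6-311+G(d,p)//B3LYP-D3(BJ)/def2-SVP in the gas phase, in electronic energy, between the reactant and the product, each at its lowest located minimum. Going from B3LYP-D3(BJ)/def2-SVP to M06-2X/6-311+G(d,p)//B3LYP-D3(BJ)/def2-SVP, in electronic energy in the gas phase, raises the barrier, counted from the reactant at its lowest located minimum, by 3.5 kcal/mol.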